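I start with what is drawn. The reactant is `[H]/[N:1]=[CH:9]/[C:2](N)=[CH:8]\C`. N1 is an imine nitrogen and carries one hydrogen. It is doubly bonded to C9, which carries one hydrogen. C9 is singly bonded to C2. C2 bears an amino group and is doubly bonded to C8. C8 carries a methyl group and one hydrogen. So I have a chain of four reacting atoms: N1, C9, C2, C8.

Now the product, `C[C@H:8]1[NH:1][CH:9]=[C:2]1N`. C8 is bonded to N1 there, so a ring closes. I count the ring atoms: C8, N1, C9, C2. Four. The amino group still sits on C2, the methyl group still on C8, and C8 has become a stereocentre.

I go through the bonds one at a time. C8-N1 forms. C2-C8 drops to a single bond. C2-C9 rises to a double bond. C9-N1 drops to a single bond. The reacting atoms form a ring of four atoms at the transition state.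

What is open? How high is the climb? Where on the path does the transition state lie? How long is the distance between C8 and N1 at the top, and what is its bond order there? Does the path have one stage or several?

I need two conventions in place. On bonding, by bond order is meant the Wiberg bond order in the IAO basis. On energies, the level is B3LYP-D3(BJ)/def2-SVP in the gas phase and the energies are given in electronic energy, unless something else is named; a barrier is counted from the minimum at the reactant end of the path.

The number of stages I settle right away: the calculation finds that the path runs in one stage.

Now I walk the path from the reactant end. The thing to watch is the gap between the two chain ends. The calculation gives that at 3% of the stretch of the path in which the bonds change the electronic energy at B3LYP-D3(BJ)/def2-SVP in the gas phase is 27.6 kcal/mol above the minimum at the reactant end of the path, with C8-N1 at 2.43 Å (bond order 0.14).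

Next I keep my eye on the same pair of atoms and move on along the stretch. For the new bond, the calculation gives that C8-N1 is half changed at 49% of the stretch of the path in which the bonds change.

I look again at the gap between the chain ends close to that place. There, by the calculation, at 51% of the stretch of the path in which the bonds change the electronic energy at B3LYP-D3(BJ)/def2-SVP in the gas phase is 51.4 kcal/mol above the minimum at the reactant end of the path, with C8-N1 at 2.07 Å (bond order 0.55).

Where is the saddle point itself? The calculation finds that the transition state lies at 53% of the stretch of the path in which the bonds change. As for its character, judged by how far the bond changes have come, the transition state is central.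

That leaves the height of the climb. The calculation gives a 51.4 kcal/mol barrier in electronic energy above the minimum at the reactant end of the path at B3LYP-D3(BJ)/def2-SVP in the gas phase. With the energy taken again on the same geometries, the calculation gives a 51.8 kcal/mol barrier in electronic energy above the minimum at the reactant end of the path at ωB97M-V/def2-TZVP//B3LYP-D3(BJ)/def2-SVP in the gas phase.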